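Question: what does the loss of dinitrogen from `CC(C)O[C:4]1=[CH:7][CH2:5][N:1]=[N:8][CH2:2]1` to give `C=CC(=C)OC(C)C` cost, how long are the breaking bonds at the transition state, and where does that transition state lie on the path?

The forecaster thought that a six-membered cyclic azo compound would give up dinitrogen readily. The structure is quickly read. The ring of `CC(C)O[C:4]1=[CH:7][CH2:5][N:1]=[N:8][CH2:2]1` has six members: N1 and N8 are joined by a double bond, C4 and C7 by another, and the saturated carbons C2 and C5 each link a nitrogen to that alkene unit. C2 is bonded to N8 and C4, C5 to N1 and C7, and the isopropoxy group stands on C4. C5-N1 and C2-N8 break and N8-N1 leaves as dinitrogen; C5-C7 and C4-C2 rise to double bonds, and C7-C4 drops to a single bond.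

The forecaster judged the height of the barrier from the ring size. It reasoned that the isopropoxy group would make the two breaking bonds inequivalent. The forecaster expected positive character to develop on both carbons as the bonds stretched. It thought the oxygen lone pair would stabilise that character on C2, while C5 would stand next to the unsubstituted end C7, but it was mistaken about the lone pair, which can stabilise positive character on C5, through the C7-C4 double bond, and not on C2. On the forecaster's premise, C2-N8 should be the more advanced and longer partial bond, and C5-N1 should trail it. Both bonds should stretch past their normal length and stop short of full separation. The forecaster reasoned that the driving force would pull the transition state toward the reactant side, and it concluded that the stretching of the bonds would make it central.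

Now the calculation. Energies are given in free energy (harmonic, 1 atm) at M06-2X/def2-TZVP//B3LYP-D3(BJ)/def2-SVP in the gas phase, unless something else is named, and a barrier is counted from the reactant at its lowest located minimum. The step as a whole comes with a reaction energy in free energy (harmonic, 1 atm) between the separate, relaxed molecules of the two sides at M06-2X/def2-TZVP//B3LYP-D3(BJ)/def2-SVP in the gas phase that comes to -52.6 kcal/mol. The cost asked about is the height of the saddle point between the two sides, and the calculation has a 13.0 kcal/mol barrier in free energy (harmonic, 1 atm) above the reactant at its lowest located minimum at M06-2X/def2-TZVP//B3LYP-D3(BJ)/def2-SVP in the gas phase. The blind forecast of 28.0 kcal/mol for the barrier in free energy (harmonic, 1 atm) above the reactant at its lowest located minimum at M06-2X/def2-TZVP//B3LYP-D3(BJ)/def2-SVP in the gas phase was 15.0 kcal/mol too high.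

The geometry is next. On the side of C5, the optimised structures have C5-N1 at 1.50 Å at the reactant end of the path and then C5-N1 at 1.77 Å at the transition state. The forecast of 2.10 Å for C5-N1 was 0.33 Å too long. On the side of C2, the same path has C2-N8 at 1.51 Å at the reactant end of the path and then C2-N8 at 1.86 Å at the transition state. The forecast of 2.25 Å for C2-N8 was 0.39 Å too long.

The state of the bonds comes after that. Charges are IAO charges and bond orders are Wiberg bond orders in the IAO basis, at B3LYP-D3(BJ)/def2-SVP. The two breaking bonds appear as C5-N1 with a bond order of 0.63 at the transition state and C2-N8 with a bond order of 0.59. The carbon frame has C5-C7 with a bond order of 1.27, C4-C2 with a bond order of 1.24 and C7-C4 with a bond order of 1.49. The nitrogen pair stands with N8-N1 with a bond order of 2.33. The saddle point has a single imaginary frequency of 540i cm-1. Both breaking bonds take part in that motion: C5-N1 makes up 48% of the stretching of the two breaking bonds in the imaginary mode, and C2-N8 makes up 52% of the stretching of the two breaking bonds in the imaginary mode. C5-N1 stands at 34% of its change in bond order at the transition state, and C2-N8 stands at 39% of its change in bond order. On average the two breaking bonds stand at 36% of their change in bond order. C2-N8 and C5-N1 are about equally far along at the transition state. As for the place of the saddle point on the path, the blind forecast that the transition state would be central does not hold: the transition state is early.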